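In `C[C:6]([O:9][CH2:3][C:8](F)=[CH2:2])=[S:4]>>C[C:6](=[O:9])[S:4][CH2:2][C:8](F)=[CH2:3]`, a fluorine atom sits on C8, the middle carbon of the allyl part, and a methyl group sits on C6, the carbon of the thiocarbonyl group. The two ends of the allyl part are methylene carbons: C3 is singly bonded to O9 and to C8, and C2 is doubly bonded to C8. C6 carries O9 by a single bond and S4 by a double bond, making the reactant a fluoroallyl ester of thioacetic acid that is joined through oxygen. At the saddle point, S4, C6, O9, C3, C8 and C2 form a ring of six atoms with a chair shape. In the reaction, S4-C2 forms and O9-C3 breaks. C6-O9 rises to a double bond and S4-C6 drops to a single bond, while C3-C8 rises to a double bond and C8-C2 drops to a single bond. The product is a fluoroallyl ester joined through sulfur, with a carbonyl group at C6 and a terminal methylene group at C3. Of this reaction's class 34 reactions are computed by us and summarised on a card (the numbers of one class's reactions, counted together); each is, as drawn, a [3,3] rearrangement of an O-allylic thiono compound to the S-allylic thiolo compound, drawn as one step; they all start from an O-allyl thionoacetate with a group on the middle carbon of the allyl part; the card takes, of each reaction, the path that passes through a chair-shaped saddle point. The setting: electronic energy, ωB97M-V/def2-TZVP//B3LYP-D3(BJ)/def2-SVP, the gas phase; a barrier is measured from the minimum at the reactant end of the path. The card's barriers have a median of 33.3 kcal/mol; eight of ten lie between 32.5 kcal/mol and 35.9 kcal/mol. Estimating each member by the median of all the others gives a mean absolute error of 1.5 kcal/mol, and 76% of the members come out within two kcal/mol. The estimate for this reaction is 33.2 kcal/mol: the median of the members beside it. 36.8 kcal/mol is the barrier from this reaction's own calculation. This reaction's barrier falls over the upper end of the span of eight of ten of the card's barriers. The estimate stands 3.6 kcal/mol too low, which is larger than the 1.5 kcal/mol that the card errs by on the mean. At the saddle point, in eight of ten of the card's reactions S4-C2 measures between 2.55 Å and 2.63 Å; the card's estimate is 2.59 Å, the calculated length 2.57 Å; in eight of ten of the card's reactions O9-C3 measures between 1.88 Å and 1.91 Å; the card's estimate is 1.89 Å, the calculated length 1.88 Å.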